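`O=[N+]([O-])[C:4]1=[CH:5][CH2:2][C:7]1=O`

The bonds to reckon with are C7-C2, C7-C4, C5-C2 and C4-C5, the four bonds of the ring in the reaction `O=[N+]([O-])[C:4]1=[CH:5][CH2:2][C:7]1=O>>O=[N+]([O-])[C:4](=[C:7]=O)[CH:5]=[CH2:2]`. As drawn, from left to right, this step is an electrocyclic ring opening of a cyclobutenone to a vinylketene. The reactant `O=[C:7]1[CH2:2][CH:5]=[C:4]1[N+](=O)[O-]` has a four-membered carbon ring made up of C4, C5, C2 and C7. C7 is the carbonyl carbon of this ring: it carries its oxygen by a double bond and is joined by single bonds to C2 and C4. C4 bears the nitro group, attached through nitrogen, and is tied to C5 by the carbon-carbon double bond of the ring. C5 carries one hydrogen. C2 is the methylene carbon of the ring, with two hydrogens, and links C5 to C7 through single bonds. The nitro group, drawn with a formal plus charge on nitrogen and a formal minus charge on one oxygen, stays on C4 on both sides of the arrow, and the carbonyl oxygen stays on C7. Every hydrogen stays on its carbon. Of the four ring bonds, C7-C2 breaks and opens the ring. C7-C4 rises to a double bond. C5-C2 rises to a double bond. C4-C5 drops to a single bond. The product `[CH2:2]=[CH:5][C:4](=[C:7]=O)[N+](=O)[O-]` is an open chain; new in it are the ketene unit, with C7 doubly bonded to both C4 and its oxygen, and the vinyl group on C4, which ends in C2 as a methylene carbon. The geometries come from B3LYP-D3(BJ)/def2-SVP; the barriers, electronic energies in the gas phase, count from the reactant at its lowest located minimum. At M06-2X/def2-TZVP this step's barrier is 24.8 kcal/mol, at ωB97M-V/def2-TZVP 25.4 kcal/mol: a move by +0.6 kcal/mol. The 578 steps of its class computed alike show +0.8 kcal/mol in the median for that change, eight of ten between +0.4 kcal/mol and +1.2 kcal/mol: this step lies inside that span. What to allow for on a next step of this class computed alike: 0.4 kcal/mol around the barrier at M06-2X/def2-TZVP with the class's median added, as in eight of ten or more of these steps. For this step the sum is 25.6 kcal/mol and the barrier at ωB97M-V/def2-TZVP 25.4 kcal/mol: 0.2 kcal/mol apart, within the allowance.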